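Notes to self on the furan plus aldehyde cycloaddition, forecast against calculation.

The forecaster's first thought on seeing the structures was that the five-membered ring would serve as the four-atom component. The forecaster pictured the carbonyl group of the aldehyde as the two-atom partner. To keep names straight: partner A is `Br[c:6]1[cH:4][cH:3]o[cH:9]1`, which bears C3, C4, C6 and C9, and partner B is `[O:8]=[CH:1]C1CC1`, which bears C1 and O8. The whole reaction as drawn is `Br[c:6]1[cH:4][cH:3]o[cH:9]1.C1CC1[CH:1]=[O:8]>>Br[C:6]1=[CH:4][C@H:3]2O[C@@H:9]1[C@H:1](C1CC1)[O:8]2`. Read off the drawing, C9-C1 forms and C3-O8 forms, and the product is a bridged bicycle that still carries the bromine on C6 and the cyclopropyl group on C1.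

On the barrier, the forecaster reasoned that the ring would be reluctant to give up its cyclic stabilisation. It reasoned that the aldehyde would have nothing beyond the carbonyl itself to activate it, and that no acid or catalyst would be there to polarise it. The bromine next to C9 was expected to pull electron density away from that terminus, which should add to the cost. Bringing two molecules into one compact arrangement was expected to add an entropic penalty as well. The forecaster concluded that the free energy of activation should be high.

On the geometry, the forecaster argued that the carbonyl carbon meeting the ring terminus should make the carbon-carbon contact the more developed of the two, while the carbon-oxygen contact should be the longer one at the saddle point. The forecaster thought the product would lie above the separated molecules, so the transition state should be late, and both new contacts were expected to be already fairly short there.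

Now the calculation, geometry before energy. The reacting atoms form a ring of six atoms at the transition state, and the approach is exo. The optimised saddle point has C9-C1 at 1.86 Å at the transition state. The forecast of 2.08 Å for C9-C1 was 0.22 Å too long. For reference, the finished bond comes out as C9-C1 at 1.57 Å at the product end of the path. The other new contact in the saddle-point structure is C3-O8 at 2.00 Å at the transition state. On that length, the forecast of 2.22 Å for C3-O8 was 0.22 Å too long. Its end value is C3-O8 at 1.44 Å at the product end of the path.

Next question: how far along are the bonds? A convention is needed: by bond order is meant the Wiberg bond order in the IAO basis, by charge the IAO charge, at B3LYP-D3(BJ)/def2-SVP. The carbon-carbon contact: C9-C1 has made 63% of its change in bond order at the transition state. The carbon-oxygen contact: C3-O8 has made 41% of its change in bond order. As a mean, the two forming bonds have made 52% of their change in bond order on average. Where the saddle point sits on the path: the blind forecast that the transition state would be late does not hold: the saddle point is central.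

Charge flow between the two molecules, noted for later: partner A has given up 0.27 e of charge at the transition state. The orbital side of the same question is that the gap from the HOMO of partner A to the LUMO of partner B at B3LYP-D3(BJ)/def2-SVP, 5.9 eV, is smaller than the gap from the HOMO of partner B to the LUMO of partner A at B3LYP-D3(BJ)/def2-SVP, 6.8 eV.

Energies come at the end. Convention once: what follows is free energy (low modes after Grimme, 1 M) at ωB97X-D/def2-TZVP on geometries from B3LYP-D3(BJ)/def2-SVP in the gas phase wherever nothing else is named, with each barrier counted from the separated molecules. The two sides of the equation are separated by a reaction energy in free energy (low modes after Grimme, 1 M) between the separate, relaxed molecules of the two sides at ωB97X-D/def2-TZVP//B3LYP-D3(BJ)/def2-SVP in the gas phase that comes to 21.8 kcal/mol. The climb to the saddle point is a 42.3 kcal/mol barrier in free energy (low modes after Grimme, 1 M) above the separated molecules at ωB97X-D/def2-TZVP//B3LYP-D3(BJ)/def2-SVP in the gas phase. The blind forecast of 35.0 kcal/mol for the barrier in free energy (low modes after Grimme, 1 M) above the separated molecules at ωB97X-D/def2-TZVP//B3LYP-D3(BJ)/def2-SVP in the gas phase was 7.3 kcal/mol too low.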